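`c1ccc([CH:8]=[N+:7]=[N-:5])cc1.CCOC[C:6]#[CH:9]`

Let me start with what does not change. Both reactions use the same partner, `CCOC[C:6]#[CH:9]`, with the triple bond C6-C9 at its end and an ethoxymethyl arm on C6. Both also bring the same three-atom chain of C8, N7 and N5. I write the two reactions out. The phenyl member is `c1ccc([CH:8]=[N+:7]=[N-:5])cc1.CCOC[C:6]#[CH:9]>>CCOC[C:6]1=[CH:9][N:5]=[N:7][C@@H:8]1c1ccccc1`. The dimethylcarbamoyl member is `CN(C)C(=O)[CH:8]=[N+:7]=[N-:5].CCOC[C:6]#[CH:9]>>CCOC[C:6]1=[CH:9][N:5]=[N:7][C@H:8]1C(=O)N(C)C`.

In each drawing the same two bonds form: C8-C6 and N5-C9. I walk around the product ring: C6, C9, N5, N7, C8. That is a ring of five atoms. C8-N7 drops to a single bond. C6-C9 is drawn triple on one side and double on the other.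

Now the one difference. It is the group on C8: phenyl in one reaction, dimethylcarbamoyl in the other. C8 is itself a reacting atom. It gains a bond, C8-C6. N5, at the other end of the chain, is two bonds away from C8.

What does this change do to the barrier? Does C8-C6 get as far at the transition state in both members? Does N5-C9 differ between them? Where does each reaction end?

I take the barrier now. Unless the sentence names something else, read every energy as electronic energy at ωB97M-V/def2-TZVP on geometries from B3LYP-D3(BJ)/def2-SVP in the gas phase and every barrier as measured from the separated molecules. From the phenyl member to the dimethylcarbamoyl member the barrier in electronic energy above the separated molecules at ωB97M-V/def2-TZVP//B3LYP-D3(BJ)/def2-SVP in the gas phase goes up by 4.9 kcal/mol, from 14.1 kcal/mol to 19.0 kcal/mol.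

Now I look at each transition state. In both, the reacting atoms form a ring of five atoms. In the dimethylcarbamoyl member the carbonyl group on C8 is s-trans. I need one measure for the bonds: by bond order is meant the Wiberg bond order in the IAO basis, at B3LYP-D3(BJ)/def2-SVP.

C8 carries the changed group. I start with C8-C6, then I go to N5-C9. How far has each come, and how evenly? The two members are about the same in the mean share of their change in bond order that the two forming bonds have made, the share of its change in bond order that C8-C6 has made, the share of its change in bond order that N5-C9 has made and the synchronicity, all at the transition state. Inside the phenyl member I set the two new bonds side by side. C8-C6 and N5-C9 are about equally far along at the transition state of the phenyl member.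

Where on the path does the saddle point lie? The transition state is early in both members.

Now the end of the path. The reaction energy in electronic energy between the separate, relaxed molecules of the two sides at ωB97M-V/def2-TZVP//B3LYP-D3(BJ)/def2-SVP in the gas phase for the phenyl member, -54.9 kcal/mol, is lower than that for the dimethylcarbamoyl member, -52.5 kcal/mol.

I close with the pair of barriers at the level that made the geometries. The barrier in electronic energy above the separated molecules at B3LYP-D3(BJ)/def2-SVP in the gas phase for the dimethylcarbamoyl member, 12.6 kcal/mol, is higher than that for the phenyl member, 9.6 kcal/mol.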